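I start with the drawing: `CC(C)C/[C:2]([CH-:6][N+:9]#[C:1]C)=[N:5]\C>>CC(C)C[c:2]1[cH:6][n:9][c:1](C)[n:5]1C`. C1 carries a methyl group and is triply bonded to N9. N9 is joined to C6, which holds one hydrogen. C6 is joined to C2, which holds an isobutyl group and is doubly bonded to N5. N5 carries a methyl group. So both ends of the new bond bear a methyl group. N9 has the positive formal charge and C6 the negative one.

The step drawn here, read from left to right, is a ring closure of a C-imidoyl nitrile ylide to an imidazole.

One new bond is drawn, C1-N5, and nothing is drawn as breaking. The product ring has five atoms. C6-C2 gains double-bond character. C2-N5 drops to a single bond, and C1-N9 drops from a triple to a double bond. What do I need to know? How long is C1-N5 at the saddle point? How far have the bonds around it moved? Does charge pass between N5 and C1?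

I take the geometry now. The transition state has C1-N5 measuring 2.64 Å at the transition state, and the path ends with C1-N5 measuring 1.38 Å at the product end of the path. I need a yardstick for the bonds: by bond order is meant the Wiberg bond order in the IAO basis, by charge the IAO charge, at B3LYP-D3(BJ)/def2-SVP. For the new bond I read a bond order of 0.17 for C1-N5 at the transition state. C1-N5 has covered 8% of the way to its product bond order. Now its neighbours. The transition state holds a bond order of 1.14 for C6-C2, a bond order of 2.07 for C1-N9 and a bond order of 1.72 for C2-N5. This is an early transition state.

On to the charges. I note C1 with a charge of 0.03 e at the reactant end of the path and N5 with a charge of -0.33 e. Beside them I set C1 with a charge of 0.08 e at the transition state and N5 with a charge of -0.33 e.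

How high is the climb? Now the energies: the level is ωB97M-V/def2-TZVP//B3LYP-D3(BJ)/def2-SVP in the gas phase and the energies are given in electronic energy, unless something else is named; a barrier is counted from the reactant at its lowest located minimum. The calculation gives a barrier in electronic energy above the reactant at its lowest located minimum at ωB97M-V/def2-TZVP//B3LYP-D3(BJ)/def2-SVP in the gas phase that comes to 1.9 kcal/mol. Where does the step end? I close it with a reaction energy in electronic energy between the separate, relaxed molecules of the two sides at ωB97M-V/def2-TZVP//B3LYP-D3(BJ)/def2-SVP in the gas phase that comes to -67.9 kcal/mol.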